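The groups at the reacting atoms stand in the drawing itself, `C[C:4](/[CH:9]=[N:6]/Cc1ccccc1)=[N+:7]=[N-:3]>>C[c:4]1[cH:9][n:6](Cc2ccccc2)[n:3][n:7]1`: C4 carries a methyl group, C9 one hydrogen and N6 a benzyl group joined through its methylene carbon. As drawn, from left to right, this step is a ring closure of an alpha-diazoimine to a 1,2,3-triazole. The reactant is an open chain of five atoms at its reacting end, running N3, N7, C4, C9, N6. C9 and N6 share the double bond of the imine, and C4, N7 and N3 make up the diazo group, drawn with a double bond from C4 to N7, a double bond from N7 to N3, a formal positive charge on N7 and a formal negative charge on N3. The product is the triazole, a neutral molecule whose five-membered ring holds three nitrogen atoms and two carbon atoms. One bond is new on the product side: N6-N3 forms and closes the ring, joining the imine nitrogen to the end nitrogen of the diazo group. No bond is gone as drawn. With the ring written in alternating bonds, C9-C4 rises to a double bond, and N6-C9 and C4-N7 each drop to a single bond. N6 then has three neighbours, C9, N3 and the methylene carbon of the benzyl group. A reaction energy is the difference between the reactant and the product, each at its lowest located minimum; the energies are electronic, in the gas phase; the two levels differ in how the energy is computed, not in the structures: the geometries are those of B3LYP-D3(BJ)/def2-SVP. The reaction energy of this step is -23.5 kcal/mol at B3LYP-D3(BJ)/def2-SVP, -29.0 kcal/mol at ωB97M-V/def2-TZVP: a shift of -5.5 kcal/mol. Within the class, over 92 counted steps, the median shift is -4.5 kcal/mol, with eight of ten between -5.7 kcal/mol and -3.9 kcal/mol; this step, one of those counted, lies inside that span. On a further step of the class, the class's rule gives that step's reaction energy at ωB97M-V/def2-TZVP as the one at B3LYP-D3(BJ)/def2-SVP less 4.5 kcal/mol, usually to within 1.2 kcal/mol, as far as that span reaches from the median; such a margin covers the move from one level to the other and says nothing of the error left at the second. Applied to this step, the rule turns -23.5 kcal/mol into -28.0 kcal/mol (less 4.5 kcal/mol), where ωB97M-V/def2-TZVP gives -29.0 kcal/mol; the two values lie 1.0 kcal/mol apart, inside the margin.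

How often such an estimate holds was counted on some computed cases of the class; for further cases it may hold less often.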